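Two bonds have to form in `CCC[C:1]#[N+:5][S-:9].c1cncc([C:4]#[CH:8])c1>>CCC[c:1]1[n:5][s:9][c:4](-c2cccnc2)[cH:8]1`, C1-C8 and S9-C4, and the two triple bonds, C1-N5 and C8-C4, appear as ring bonds on the product side. The step drawn here, read from left to right, is a 1,3-dipolar cycloaddition of a nitrile sulfide to an alkyne.

The nitrile sulfide is `CCC[C:1]#[N+:5][S-:9]`. Its carbon C1 carries a straight propyl chain and is triply bonded to N5, which bears the formal positive charge. N5 is bonded in turn to S9, which bears the formal negative charge. The three atoms C1, N5 and S9 thus form a linear-drawn chain with C1 and S9 as its two ends, and these two ends take up the new bonds. The alkyne partner is `c1cncc([C:4]#[CH:8])c1`. Its carbon C4 carries a pyridine ring, attached through the ring carbon that is separated from the ring nitrogen by one other carbon. Its carbon C8 is the terminal one and bears a single hydrogen. The atoms of the pyridine ring and of the propyl chain carry no labels, and none of their bonds change as drawn.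

The pairing as drawn joins the sulfur end S9 to the ring-bearing carbon C4, and the propyl-bearing carbon C1 to the hydrogen-bearing carbon C8. What is new in the product, `CCC[c:1]1[n:5][s:9][c:4](-c2cccnc2)[cH:8]1`, is a five-membered ring of C1, N5, S9, C4 and C8, in which C1 bears the propyl chain, C4 bears the pyridine ring and C8 bears its hydrogen, and the two formal charges are gone.

Electronic energies in the gas phase, barriers from the separated molecules; both levels on geometries from B3LYP-D3(BJ)/def2-SVP. At B3LYP-D3(BJ)/def2-SVP this step's barrier is 5.8 kcal/mol, at B3LYP-D3(BJ)/def2-TZVP 8.5 kcal/mol: a move by +2.7 kcal/mol. Eight of ten of the 298 steps of its class computed alike show a move between +1.8 kcal/mol and +3.4 kcal/mol, with a median of +2.4 kcal/mol: this step lies inside that span. Add the class's median to a barrier at B3LYP-D3(BJ)/def2-SVP: in eight of ten or more of these steps the sum lay within 1.0 kcal/mol of the barrier at B3LYP-D3(BJ)/def2-TZVP; on a next step of the class allow for as much. Tried on this step: 8.2 kcal/mol expected, 8.5 kcal/mol found at B3LYP-D3(BJ)/def2-TZVP: off by 0.3 kcal/mol, inside the allowance.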